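`c1ccc(O[C@@H:3]2[N:4]=[CH:9][CH2:5]2)cc1`

A phenoxy group is attached through its oxygen atom to C3, and C3 also carries one hydrogen atom. The two remaining neighbours of C3 are N4 and C5. C5 is a methylene carbon with two hydrogen atoms, and it links C3 to C9. C9 carries one hydrogen atom and is joined to N4 by the one double bond of the ring. Read around the ring, the atoms run C3, N4, C9, C5 and back to C3. The reactant `C1=N[C@@H](Oc2ccccc2)C1` is a four-membered ring of three carbon atoms and one nitrogen atom, with a phenyl group held on the ring through an oxygen atom. Its labelled form is `c1ccc(O[C@@H:3]2[N:4]=[CH:9][CH2:5]2)cc1`. C3 is its one stereocentre. The whole step is drawn as `c1ccc(O[C@@H:3]2[N:4]=[CH:9][CH2:5]2)cc1>>c1ccc(O/[CH:3]=[N:4]/[CH:9]=[CH2:5])cc1`. The ring opens at one bond: C5-C3 breaks. C5-C9 rises to a double bond. N4-C3 rises to a double bond. C9-N4 drops to a single bond. No atom enters or leaves, and each hydrogen atom stays on its carbon. The product `[CH2:5]=[CH:9]/[N:4]=[CH:3]/Oc1ccccc1` is an open chain that runs C3, N4, C9, C5, with the labelled form `c1ccc(O/[CH:3]=[N:4]/[CH:9]=[CH2:5])cc1`. The phenoxy group stays on C3, which now stands at one end of the chain and carries its one hydrogen atom. N4 stands between C3 and C9. C5 is a methylene group at the other end of the chain. The double bond at N4 is drawn with the phenoxy group and C9 on opposite sides. The product has no stereocentre.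

A card of this reaction's class is counted over 46 reactions that we have computed ourselves, each with a path that joins its two ends; each is, as drawn, a four-electron ring opening of a 1-azetine; all of them are computed here along the path that forms the new carbon-nitrogen double bond in the (E) form, and start from a 1-azetine with a group at position 4, the saturated carbon on nitrogen. Energies are electronic energies at ωB97M-V/def2-TZVP//B3LYP-D3(BJ)/def2-SVP in the gas phase; a barrier counts from the minimum at the reactant end of the path. The card's median barrier is 30.6 kcal/mol, and eight of ten of its barriers lie between 26.7 kcal/mol and 34.4 kcal/mol. Tried on its own members, each left out in turn, the median of the others misses the calculated barrier by 2.3 kcal/mol on the mean; 59% of these estimates lie within two kcal/mol. This reaction's own estimate, made without it, is 30.6 kcal/mol. Its calculated barrier is 25.9 kcal/mol. Against the card's middle eight tenths this barrier lies under the span's lower end. At 4.7 kcal/mol too high, the estimate's miss is larger than the card's mean error of 2.3 kcal/mol. At the saddle point, C5-C3 measures 2.06 Å to 2.11 Å in eight of ten of the card's reactions, 2.09 Å by the card's estimate and 2.06 Å in the calculation. Judged by how far the bond changes have come, the transition state is central.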